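For the reaction `Fc1c(F)c(F)c([N:2]=[N+:4]=[N-:6])c(F)c1F.C[C:5]#[CH:1]>>C[c:5]1[n:2](-c2c(F)c(F)c(F)c(F)c2F)[n:4][n:6][cH:1]1`, how high is the barrier, how long are N2-C5 and N6-C1 at the transition state, and what kind of transition state is it?

The forecaster reasoned that the azide would add across the alkyne triple bond in one event, with both new bonds forming at once. As drawn, from left to right, this step is a 1,3-dipolar cycloaddition of an azide to an alkyne. Partner A is `[N-:6]=[N+:4]=[N:2]c1c(F)c(F)c(F)c(F)c1F`, which bears N2, N4 and N6, and partner B is `[CH:1]#[C:5]C`, which bears C1 and C5.

The drawn structures fix the atoms. N2 is the azide nitrogen bonded to the pentafluorophenyl ring, N4 is the central nitrogen and N6 is the terminal nitrogen. C1 is the alkyne carbon that bears hydrogen, and C5 is the alkyne carbon that bears the methyl group. The new bonds are N2-C5 and N6-C1. The product is a five-membered ring, and in it the methyl group and the pentafluorophenyl ring stand on neighbouring ring atoms.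

The forecaster reasoned that the pentafluorophenyl ring would lower the orbitals of partner A and make it the better acceptor. Electrons should then flow from partner B into partner A. N6 should carry the largest coefficient for accepting them, and C1 should carry the larger coefficient in the donor orbital of partner B, since the methyl group was expected to push density toward it. N6-C1 should therefore be the shorter forming bond at the transition state, and N2-C5 should be the longer. The forecaster reasoned that an uncatalysed addition would still face a barrier above the complex of the two partners, though partner A should gain some activation from its electron-poor ring. The step should release energy and both forming bonds should still be long at the transition state, so that transition state should be early rather than central.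

Now to the calculation, one item at a time. The saddle point carries a single imaginary frequency of 405i cm-1. The path has a single stage.

The optimised structure has N6-C1 at 2.08 Å at the transition state. The forecast of 2.15 Å for N6-C1 was 0.07 Å too long, which counts as a hit. The other new bond comes out as N2-C5 at 2.29 Å. The forecast of 2.35 Å for N2-C5 was 0.06 Å too long, which counts as a hit. The ring then has N6-C1 at 1.36 Å at the product end of the path and N2-C5 at 1.37 Å.

How far have the new bonds come? The bond orders are of Wiberg's kind, in the IAO basis, at B3LYP-D3(BJ)/def2-SVP. The optimised structure has N6-C1 with a bond order of 0.35 at the transition state and N2-C5 with a bond order of 0.22. Inside the partners it shows N4-N6 with a bond order of 2.12 and C5-C1 with a bond order of 2.51. N6-C1 has made 26% of its change in bond order, and N2-C5 has made 18% of its change in bond order. On average the two forming bonds stand at 22% of their change in bond order. The blind forecast that the transition state would be early holds: this is an early transition state.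

Next come the frontier orbitals of the two partners. Partner A has the HOMO of partner A at -7.0 eV at B3LYP-D3(BJ)/def2-SVP and the LUMO of partner A at -1.8 eV at B3LYP-D3(BJ)/def2-SVP. Partner B has the HOMO of partner B at -7.3 eV at B3LYP-D3(BJ)/def2-SVP and the LUMO of partner B at 1.3 eV at B3LYP-D3(BJ)/def2-SVP. The gap from the HOMO of partner A to the LUMO of partner B at B3LYP-D3(BJ)/def2-SVP, 8.2 eV, is larger than the gap from the HOMO of partner B to the LUMO of partner A at B3LYP-D3(BJ)/def2-SVP, 5.6 eV.

Energies come last. What follows is electronic energy at ωB97M-V/def2-TZVP on geometries from B3LYP-D3(BJ)/def2-SVP in the gas phase, with each barrier counted from the complex of the two partners, wherever nothing else is named. The cost of reaching the saddle point can be split between the two partners and their contact. The 19.4 kcal/mol of electronic energy to distort partner A, the 7.8 kcal/mol of electronic energy to distort partner B and the electronic interaction energy of -15.4 kcal/mol between them add up to the barrier of 11.8 kcal/mol in electronic energy above the separated molecules at B3LYP-D3(BJ)/def2-SVP in the gas phase. For the step as a whole, the calculation has a reaction energy of -65.1 kcal/mol at ωB97M-V/def2-TZVP//B3LYP-D3(BJ)/def2-SVP in the gas phase, in electronic energy, between the minima at the two ends of the path. The climb itself comes out as a barrier of 23.6 kcal/mol at ωB97M-V/def2-TZVP//B3LYP-D3(BJ)/def2-SVP in the gas phase, in electronic energy, above the complex of the two partners. The blind forecast of 20.0 kcal/mol for the barrier in electronic energy above the complex of the two partners at ωB97M-V/def2-TZVP//B3LYP-D3(BJ)/def2-SVP in the gas phase was 3.6 kcal/mol too low.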